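How close did a forecast made from the bare structures come to the calculation for this reaction?

The forecaster could see the structures, the bonds that change, the level and the medium, and it could see no number of the calculation. What it had in front of it is this reaction: `Cl[C:3]1=[CH:1]C[CH:7]=[CH:6]1.C/[N:5]=[CH:8]/C1CC1>>C[N:5]1[C@@H:1]2C[C@@H:7]([CH:6]=[C:3]2Cl)[C@@H:8]1C1CC1`. As drawn, from left to right, this step is a hetero-Diels-Alder reaction of a diene with a heterodienophile. To be exact about the molecules, partner A is `Cl[C:3]1=[CH:1]C[CH:7]=[CH:6]1`, which bears C1, C3, C6 and C7, and partner B is `C/[N:5]=[CH:8]/C1CC1`, which bears N5 and C8.

Read the left side of the arrow to begin with. Partner A is a five-membered ring with a chlorine on C3. Its double bonds are C3-C1 and C7-C6, and the bond C6-C3 joins them, so the ring holds a diene whose end atoms are C1 and C7. A methylene carbon links C1 and C7 on the other side of the ring. Partner B has a double bond between N5 and C8, a methyl group on N5 and a cyclopropyl group on C8.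

Now the right side. Two bonds form, C7-C8 and C1-N5, so C1 and C7 are now bridged by the methylene carbon on one side and by C8 and N5 on the other. C6-C3 rises to a double bond, while C7-C6, C3-C1 and C8-N5 each drop to a single bond. The chlorine stays on C3 and the cyclopropyl group stays on C8.

From there the forecaster went on to the energy. The forecaster reasoned that partner B carried no activating group on either atom. It expected orbital overlap with the ring to be modest, and it expected a barrier higher than for an activated partner. The forecaster thought the ring a good diene, since its ends were held close together. It judged that the chlorine and the cyclopropyl group would do little to change this. The forecaster expected the two forming bonds to differ at the saddle point. It reasoned that C7-C8 would be the shorter one, since the carbon end of partner B was the more polarizable, and that C1-N5 would lag. The forecaster concluded that a mildly exothermic reaction with such a barrier should have a central transition state.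

Now the calculation, beginning with the geometry. The optimised structure has a C7-C8 distance of 2.14 Å at the transition state. The forecast of 2.12 Å for C7-C8 turned out 0.02 Å too short, which counts as a hit. The bond to nitrogen comes next, with a C1-N5 distance of 2.05 Å. The forecast of 2.40 Å for C1-N5 turned out 0.35 Å too long. The two bonds finish with a C7-C8 distance of 1.57 Å at the product end of the path and a C1-N5 distance of 1.48 Å.

Bond orders come next, and the charges are IAO charges and the bond orders are of Wiberg's kind, in the IAO basis, at B3LYP-D3(BJ)/def2-SVP. The forming bonds stand at C7-C8 with a bond order of 0.42 at the transition state and C1-N5 with a bond order of 0.43. Around the ring of partner A the computed structure has C6-C3 with a bond order of 1.41, C7-C6 with a bond order of 1.40 and C3-C1 with a bond order of 1.34. In partner B there is C8-N5 with a bond order of 1.42. On average the two forming bonds stand at 45% of their change in bond order. The blind forecast that the transition state would be central holds: the saddle point is central. Along the path C7-C8 and C1-N5 change together, and the path runs in one stage.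

Charge passes between the partners too. Partner A has given up 0.08 e of charge at the transition state, and partner B has taken up 0.08 e of charge at the transition state. Among the frontier orbitals, the gap from the HOMO of partner A to the LUMO of partner B at B3LYP-D3(BJ)/def2-SVP, 6.3 eV, is larger than the gap from the HOMO of partner B to the LUMO of partner A at B3LYP-D3(BJ)/def2-SVP, 5.8 eV.

That leaves the energies. Unless something else is named, barriers are counted from the separated molecules and given in electronic energy, in the gas phase, at ωB97X-D/def2-TZVP//B3LYP-D3(BJ)/def2-SVP. Bending the two molecules into their saddle-point shapes costs energy, and the electronic distortion energy of partner A at B3LYP-D3(BJ)/def2-SVP in the gas phase, 22.8 kcal/mol, is larger than that of partner B, 17.0 kcal/mol. Against that cost stands an electronic interaction energy of -19.6 kcal/mol between the two distorted partners at the transition state at B3LYP-D3(BJ)/def2-SVP in the gas phase. The reaction as a whole comes out with a reaction energy of -16.2 kcal/mol at ωB97X-D/def2-TZVP//B3LYP-D3(BJ)/def2-SVP in the gas phase, in electronic energy, between the separate, relaxed molecules of the two sides. For the climb itself, a preliminary figure is a 20.1 kcal/mol barrier at B3LYP-D3(BJ)/def2-SVP in the gas phase, in electronic energy, above the separated molecules. The reference figure is a 27.8 kcal/mol barrier at ωB97X-D/def2-TZVP//B3LYP-D3(BJ)/def2-SVP in the gas phase, in electronic energy, above the separated molecules. The blind forecast of 24.0 kcal/mol for the barrier in electronic energy above the separated molecules at ωB97X-D/def2-TZVP//B3LYP-D3(BJ)/def2-SVP in the gas phase turned out 3.8 kcal/mol too low.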